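`CCOC(=O)[C:1]1=[CH:3][C@@H:2](C)[O:7]1`

The bonds to be made and broken lie among O7, C1, C2 and C3 in `CCOC(=O)[C:1]1=[CH:3][C@@H:2](C)[O:7]1>>CCOC(=O)[C:1](/[CH:3]=[CH:2]/C)=[O:7]`. As drawn, from left to right, this step is a four-electron ring opening of a 2H-oxete.

What is the molecule on the left? It is a four-membered ring of O7, C1, C3 and C2. The ring has one double bond, between C1 and C3, and O7 is joined by single bonds to C1 and C2.

What is the molecule on the right? It is an open chain, a keto ester. C1 is now a ketone carbon, with O7 as its carbonyl oxygen, and it stands between the ester carbonyl carbon and C3. C1 and the methyl group are drawn trans across the alkene.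

Which bonds change? O7-C2 breaks, and the ring opens there. No pair of atoms that stands apart on the left is joined on the right. O7-C1 rises to a double bond, C3-C2 rises to a double bond, and C1-C3 drops to a single bond.

What sits at the reacting atoms? C1 carries the ethyl ester group. C3 carries one hydrogen. C2 carries a methyl group and one hydrogen, and it is a stereocentre in the ring.

By reaction energy is meant the difference between the reactant and the product, each at its lowest located minimum; the two levels differ in how the energy is computed, not in the structures: the geometries are those of B3LYP-D3(BJ)/def2-SVP; electronic energies in the gas phase are used throughout. At B3LYP-D3(BJ)/def2-SVP this step's reaction energy is -26.4 kcal/mol; at ωB97M-V/def2-TZVP it is -22.7 kcal/mol: the reaction energy shifts by +3.7 kcal/mol. Within the class, over 319 counted steps, the median shift is +4.3 kcal/mol, with eight of ten between +2.6 kcal/mol and +5.8 kcal/mol; this step, one of those counted, lies inside that span. For a further step in this class, the estimate of the reaction energy at ωB97M-V/def2-TZVP is the value at B3LYP-D3(BJ)/def2-SVP plus 4.3 kcal/mol, usually to within 1.7 kcal/mol, that span's farthest reach from its median; the margin tells how well the one level can stand in for the other in this class, not how accurate either is. For this step the rule yields -26.4 kcal/mol plus 4.3 kcal/mol, that is -22.1 kcal/mol, where ωB97M-V/def2-TZVP gives -22.7 kcal/mol; the difference, 0.6 kcal/mol, is inside the margin.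

How often such an estimate holds was counted on some computed cases of the class; for further cases it may hold less often.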